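Which groups sit at the reacting atoms? The reaction as drawn is `C[C:2](C)(C)[O:8][CH2:1][NH:4]N>>C[C:2](C)(C)[NH:4]N.[O:8]=[CH2:1]`.

The steps of one class all share one pattern of changing bonds between the same elements; in this step a carbon-nitrogen bond forms, a carbon-nitrogen bond breaks, a carbon-oxygen bond breaks and a carbon-oxygen single bond becomes a double bond; the members are steps that start from one molecule, taken from two public data sets and computed anew. Membership goes by the changing bonds and by which of them share an atom, not by what else the molecule bears; the largest member has 10 non-hydrogen atoms.

What does the reactant carry at each of these atoms? C2 is the central carbon of a tert-butyl group: it bears three methyl groups and is bonded to O8. O8 is an ether oxygen with two carbon neighbours, C2 and C1. C1 is a methylene carbon with two hydrogens, bonded to O8 and N4. N4 bears one hydrogen and an amino group, and with that amino nitrogen it forms the hydrazine end of the molecule.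

Which bonds change? C2-O8 breaks. C1-N4 breaks. C2-N4 forms. C1-O8 rises to a double bond. At the saddle point the reacting atoms C2, O8, C1 and N4 form a ring of four atoms.

What is new in the products? One molecule has become two. In `C[C:2](C)(C)[NH:4]N`, tert-butylhydrazine, the tert-butyl group stands on N4. In `[CH2:1]=[O:8]`, formaldehyde, C1 bears a double bond to O8.

One level throughout, B3LYP-D3(BJ)/def2-SVP, gas phase, geometries and harmonic frequencies included; in this class one molecule passes through the saddle point; each barrier is taken from the minimum at the reactant end of the path. The zero-point energy is the vibrational energy left at absolute zero; the saddle point's share less the starting point's is added to the electronic barrier. This step's barrier goes from 64.2 kcal/mol in electronic energy to 61.5 kcal/mol with zero-point energy: by -2.7 kcal/mol. -1.9 kcal/mol is the median correction over 123 of the class's steps, and -2.9 kcal/mol to -1.2 kcal/mol holds four in five of them; the step told here lies inside that range. To estimate a further step of this class, take 1.9 kcal/mol off its electronic barrier and expect to be within 1.0 kcal/mol, as for at least four in five counted steps. For this step the median correction gives 62.3 kcal/mol, the computed barrier 61.5 kcal/mol: a gap of 0.8 kcal/mol, inside the margin.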